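`C[C:4]1=[C:3](c2ccc(F)cc2)[CH2:2][C:5](=O)[O:1][CH2:8]1`

A methyl group on C4, a para-fluorophenyl group on C3 and a carbonyl oxygen on C5 are the groups that stand on or next to the reacting atoms in the reaction as drawn, `C[C:4]1=[C:3](c2ccc(F)cc2)[CH2:2][C:5](=O)[O:1][CH2:8]1>>C[C:4]([C:3](c1ccc(F)cc1)=[CH2:2])=[CH2:8].O=[C:5]=[O:1]`.

The step drawn here, read from left to right, is a retro-hetero-Diels-Alder loss of carbon dioxide from a 3,6-dihydro-2-pyranone to a diene.

What is the reactant? It is a cyclic ester whose ring has six atoms: O1, C5, C2, C3, C4 and C8. The ester group occupies O1 and C5, and C5 carries the carbonyl oxygen outside the ring. C2 and C8 are methylene carbons, each bearing two hydrogens. C2 stands between C3 and C5, and C8 stands between C4 and O1. The one carbon-carbon double bond of the ring joins C3 and C4.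

Which ring bonds are lost? Two bonds break: C2-C5 and C8-O1. The C2-C5 bond joins a methylene carbon to the carbonyl carbon, and the C8-O1 bond joins the other methylene carbon to the ester oxygen. Each of them has one end on the O1-C5 unit, and that unit leaves the ring with its carbonyl oxygen.

What becomes of the four ring bonds that stay? C3-C4 drops to a single bond. C2-C3 rises to a double bond, C4-C8 rises to a double bond, and O1-C5 rises to a double bond.

What is new in the products? The ring is gone. C2, C3, C4 and C8 now form the open diene `[CH2:8]=[C:4](C)[C:3](=[CH2:2])c1ccc(F)cc1`, in which each double bond ends in a methylene group, with the para-fluorophenyl group on C3 and the methyl group on C4. C5 now bears two doubly bonded oxygens in carbon dioxide, `O=C=O`.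

Geometries from B3LYP-D3(BJ)/def2-SVP; on them electronic energies in the gas phase, barriers from the reactant at its lowest located minimum.

At B3LYP-D3(BJ)/def2-SVP this step's barrier is 37.7 kcal/mol, at ωB97M-V/def2-TZVP 43.8 kcal/mol: a move by +6.1 kcal/mol.

Eight of ten of the 476 steps of its class computed alike show a move between +4.9 kcal/mol and +7.3 kcal/mol, with a median of +5.8 kcal/mol: this step lies inside that span.

Add the class's median to a barrier at B3LYP-D3(BJ)/def2-SVP: in eight of ten or more of these steps the sum lay within 1.5 kcal/mol of the barrier at ωB97M-V/def2-TZVP; on a next step of the class allow for as much.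

Tried on this step: 43.5 kcal/mol expected, 43.8 kcal/mol found at ωB97M-V/def2-TZVP: off by 0.3 kcal/mol, inside the allowance.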